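Question: how does the ring closure `N[C:9](=[O:1])/[CH:2]=[CH:3]/O>>N[C:9]1=[CH:2][CH:3](O)[O:1]1` run along its path, where does its transition state lie, and how high is the climb?

Start with the groups as drawn. In the open chain `N[C:9](=[O:1])/[CH:2]=[CH:3]/O`, C9 carries an amino group and is doubly bonded to O1. C9 is joined to C2, and C2 is doubly bonded to C3. C3 carries a hydroxyl group. In `N[C:9]1=[CH:2][CH:3](O)[O:1]1` these four atoms, O1, C9, C2 and C3, make up a ring. One bond forms: C3-O1 closes. Along with it, C3-C2 drops to a single bond, C9-C2 rises to a double bond, and C9-O1 drops to a single bond. The amino group stays on C9 and the hydroxyl group stays on C3 throughout. At the saddle point the reacting atoms form a ring of four atoms.

What would one expect from these structures alone? The forecaster reasoned that the open chain is stabilised by conjugation of the amino group with the carbonyl group, and that the hydroxyl group donates through the carbon-carbon double bond toward the same carbonyl group. It reasoned that the closed product gives all this up for a small ring, so the product should lie high above the reactant. The forecaster concluded that the transition state should therefore look like the product. With a single bond-forming event coupled to the shift of the double bond, the forecaster expected no intermediate and no plateau on the way. For the barrier, the forecaster argued that the closure would have to pay the cost of the reverse ring opening with the energy difference between product and reactant on top.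

Now the path itself, from the reactant end onward. Two conventions come in at this point: the level is B3LYP-D3(BJ)/def2-SVP in the gas phase and the energies are given in electronic energy, unless something else is named; a barrier is counted from the minimum at the reactant end of the path; bond orders are Wiberg bond orders in the IAO basis. The thing to watch is the distance between O1 and C3. Close below the top of the profile, 48% into the stretch of the path in which the bonds change, the electronic energy at B3LYP-D3(BJ)/def2-SVP in the gas phase stands at 44.8 kcal/mol above the minimum at the reactant end of the path; C3-O1 is 1.97 Å long (bond order 0.41). Where is the saddle point itself? In the calculation, the transition state lies at 54% of the stretch of the path in which the bonds change. On the position, the blind forecast that the transition state would be late does not hold: judged by how far the bond changes have come, the transition state is central.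

Next look at the same contact on the product side of the top. There, 75% into the stretch of the path in which the bonds change, the electronic energy at B3LYP-D3(BJ)/def2-SVP in the gas phase stands at 42.9 kcal/mol above the minimum at the reactant end of the path; C3-O1 is 1.75 Å long (bond order 0.63). Concerning the course of the path, the blind forecast that the path would run in one stage holds: the path runs in one stage.

How high is the climb? The path's own level yields a barrier in electronic energy above the minimum at the reactant end of the path at B3LYP-D3(BJ)/def2-SVP in the gas phase that comes to 44.9 kcal/mol. The second level, applied to the same geometries, returns a barrier in electronic energy above the minimum at the reactant end of the path at ωB97M-V/def2-TZVP//B3LYP-D3(BJ)/def2-SVP in the gas phase that comes to 43.0 kcal/mol. The blind forecast of 48.0 kcal/mol for the barrier in electronic energy above the minimum at the reactant end of the path at B3LYP-D3(BJ)/def2-SVP in the gas phase lies 3.1 kcal/mol over the calculated value.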